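Let us put the reactant `[CH2:7]=[CH:6]/[CH:9]=[CH:2]\[C:4](=[CH2:8])c1ccc(Br)cc1` on the board and read what sits where. We have an open chain of six carbon atoms, C8, C4, C2, C9, C6 and C7, with three double bonds drawn along it. The two ends, C8 and C7, are both methylene ends. C4 carries the bromophenyl group, with the bromine at the position opposite the chain. The middle double bond, C9-C2, is drawn with its two chain arms on the same side, and these arms end in C8 and C7.

Now the product, `Brc1ccc([C:4]2=[CH:2][CH:9]=[CH:6][CH2:7][CH2:8]2)cc1`. Here C7-C8 forms, and the six chain atoms make a six-membered ring as drawn. The double bonds move over by one place. C4-C8 drops to a single bond, and C7-C6 drops to a single bond too. C9-C2 likewise drops to a single bond. In exchange C2-C4 rises to a double bond, and C6-C9 rises to a double bond. The aryl group stays on C4 and changes nothing in its own bonding; it now stands on a ring carbon of the new cyclohexadiene.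

We note one new sigma bond and three shifted pi bonds in a single step. How high is the saddle point above the open triene? How does the ring compare in energy with the chain? And how does each answer depend on the level we ask?

We fix our convention before any energy goes on the board: the level is B3LYP-D3(BJ)/def2-SVP in the gas phase and the energies are given in electronic energy, unless something else is named; a barrier is counted from the reactant at its lowest located minimum. For the climb at the geometry's own level we write a barrier of 24.0 kcal/mol in electronic energy above the reactant at its lowest located minimum at B3LYP-D3(BJ)/def2-SVP in the gas phase. For the ring closure as a whole we write a reaction energy of -21.6 kcal/mol in electronic energy between the separate, relaxed molecules of the two sides at B3LYP-D3(BJ)/def2-SVP in the gas phase.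

We now keep these optimised structures and ask the other levels for single points, starting with the closest relatives by name. Leaving out the correction term, we get a barrier of 24.4 kcal/mol in electronic energy above the reactant at its lowest located minimum at B3LYP/def2-SVP//B3LYP-D3(BJ)/def2-SVP in the gas phase. As for the shift, in electronic energy in the gas phase, the change from B3LYP-D3(BJ)/def2-SVP to B3LYP/def2-SVP//B3LYP-D3(BJ)/def2-SVP moves the barrier, counted from the reactant at its lowest located minimum, by 0.4 kcal/mol, which counts as about the same. With the other small basis set we find a barrier of 24.4 kcal/mol in electronic energy above the reactant at its lowest located minimum at B3LYP/6-31G(d)//B3LYP-D3(BJ)/def2-SVP in the gas phase, and in electronic energy in the gas phase, the change from B3LYP-D3(BJ)/def2-SVP to B3LYP/6-31G(d)//B3LYP-D3(BJ)/def2-SVP moves the barrier, counted from the reactant at its lowest located minimum, by 0.4 kcal/mol, which counts as about the same.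

Next on the board comes a barrier of 22.6 kcal/mol in electronic energy above the reactant at its lowest located minimum at PBE0-D3(BJ)/def2-SVP//B3LYP-D3(BJ)/def2-SVP in the gas phase. Beside it stands a reaction energy of -27.2 kcal/mol in electronic energy between the separate, relaxed molecules of the two sides at PBE0-D3(BJ)/def2-SVP//B3LYP-D3(BJ)/def2-SVP in the gas phase. Against our starting number, in electronic energy in the gas phase, the change from B3LYP-D3(BJ)/def2-SVP to PBE0-D3(BJ)/def2-SVP//B3LYP-D3(BJ)/def2-SVP lowers the barrier, counted from the reactant at its lowest located minimum, by 1.3 kcal/mol.

What does the remaining level say? There we read a barrier of 27.0 kcal/mol in electronic energy above the reactant at its lowest located minimum at ωB97M-V/def2-TZVP//B3LYP-D3(BJ)/def2-SVP in the gas phase, with a reaction energy of -22.7 kcal/mol in electronic energy between the separate, relaxed molecules of the two sides at ωB97M-V/def2-TZVP//B3LYP-D3(BJ)/def2-SVP in the gas phase. For the last entry, in electronic energy in the gas phase, the change from B3LYP-D3(BJ)/def2-SVP to ωB97M-V/def2-TZVP//B3LYP-D3(BJ)/def2-SVP raises the barrier, counted from the reactant at its lowest located minimum, by 3.0 kcal/mol.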